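On seeing the structures, the forecaster thought that separated charges on nearby atoms should be very costly in the gas phase. The step as drawn is `CC(C)(C)O[C@:3](Oc1ccccc1)([N@H+:11]1CC(c2ccsc2)=C(CC(=O)O)[C@H]1C(=O)O)[O-:8].[nH:5]1[c:9](cccc1)=[O:7]>>C1(c2cscc2)=C(CC(=O)O)[C@@H](C(=O)O)[N:11]([C@@:3](Oc2ccccc2)(OC(C)(C)C)[OH:8])C1.[n:5]1[c:9]([OH:7])cccc1`. What happens here is a proton relay through 2-pyridone that turns a zwitterionic tetrahedral adduct into the neutral form.

On the left, C3 carries O8, which bears the negative charge, and N11, which bears the positive charge along with H11. The pyridone holds H5 on N5, and O7 is drawn double-bonded to C9. On the right, O8 carries the former H5, O7 carries the former H11, and neither N11 nor N5 bears a hydrogen. Two bonds form, O8-H5 and H11-O7, and two break, N11-H11 and N5-H5.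

The forecaster reasoned that an alkoxide beside an ammonium group should be extremely basic. It reasoned that the ammonium proton should be quite acidic, since the nitrogen was attached to a carbon bearing three oxygens. The forecaster concluded that neutralising the charges should release a lot of energy. A step of that kind, with a well-aligned relay, should have a low barrier.

For the shape of the saddle point, the forecaster judged the alkoxide to be the strongest base present. H5 should therefore shift first, and N5-H5 should be well stretched. Growing negative charge on O7 should then pull H11 away from N11. The forecaster expected N11-H11 to be stretched too, since that proton should be weakly held. It expected this stretch to be the smaller of the two in relative terms.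

How high is the climb? Behind both geometries and energies stands OrbMol v2, which is a neural network potential. The scale is gas-phase electronic energy, from the minimum at the start of the path; in that minimum the molecules lie together as a single complex. For this relay the calculation finds a 5.3 kcal/mol barrier. The blind guess of 3.0 kcal/mol for the barrier lay 2.3 kcal/mol too low. The step comes with a reaction energy that comes to -4.5 kcal/mol between the minima at either end, with the products still together as one complex. A single arrangement and conformer of the partners was followed, and a lower one is not ruled out.

Now the bonds to the two protons. Bond orders are Wiberg values, by GFN2-xTB. The reactant has N11-H11 measuring 1.05 Å at the path's reactant end, and the saddle point shows N11-H11 measuring 1.32 Å at the transition state. The forecast of 1.20 Å for N11-H11 came out 0.12 Å too short. The optimised structure there has an N11-H11 bond order of 0.40, beside an H11-O7 bond order of 0.47. On the receiving side of that proton, the saddle point has H11-O7 measuring 1.18 Å in the transition structure, and the product has H11-O7 at 0.99 Å at the path's end.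

The other proton comes next. Its new bond appears as O8-H5 measuring 1.39 Å at the transition state, set against O8-H5 measuring 0.99 Å at the product end of the path. O8-H5 at the saddle point, 1.39 Å, is longer than H11-O7, 1.18 Å. The computed saddle point carries an O8-H5 bond order of 0.25 in the transition structure. Two bonds between heavy atoms belong to the same picture, with a C3-O8 bond order of 1.20 and an O7-C9 bond order of 1.32.

The remaining bond is N5-H5. The saddle point gives it an N5-H5 bond order of 0.63. The reactant has N5-H5 of length 1.04 Å in the path's first minimum, and the saddle point has an N5-H5 length of 1.13 Å at the transition state. The guess of 1.32 Å for N5-H5 came out 0.19 Å too long. The guess that H5 would shift first, with N11-H11 the less stretched bond, did not hold: H11 is further along at the saddle point. The potential mimics ωB97M-V/def2-TZVPD. The energy of the saddle point was lowered by three tenths of a kcal/mol, a correction fitted to DFT on steps of this kind. Electronic energies hold no zero-point energy, while a hydrogen moves in this step.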